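What happens to the barrier of this step from one calculation to the other, and what do I allow for on a next step of the same kind?

Let us begin with the groups at the reacting atoms in `O=[C:8]=[CH:6]F.O=[C:9]=[CH:5]F>>O=[C:8]1[C@@H:6](F)[C:9](=O)[C@@H:5]1F`: C6 and C5 each carry one fluorine and one hydrogen, and the neighbour of each, C8 or C9, carries only its oxygen. The step drawn here, read from left to right, is a [2+2] cycloaddition of two ketenes to a cyclobutane-1,3-dione.

Both reactants are one and the same compound, drawn twice under different labels, as `O=[C:8]=[CH:6]F` and `O=[C:9]=[CH:5]F`. In each of them, the carbon that holds the oxygen has a double bond on either side: C8 is doubly bonded to its oxygen and to C6, and C9 is doubly bonded to its oxygen and to C5. No formal charge stands anywhere in the drawing, and each molecule is neutral.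

Two bonds form, and both run between the two molecules. C6-C9 forms, joining the fluorine-bearing carbon of one molecule to the oxygen-bearing carbon of the other. C8-C5 forms, making the same kind of link the other way round. Meanwhile C6-C8 drops to a single bond, and C5-C9 drops to a single bond. The carbon-oxygen double bonds at C8 and C9 remain as drawn, and each fluorine and hydrogen stays on its carbon.

What is new in `O=[C:8]1[C@@H:6](F)[C:9](=O)[C@@H:5]1F` is a four-membered ring in which the carbonyl carbons C8 and C9 alternate with C5 and C6. C5 and C6 now each bear a fluorine, a hydrogen and two ring carbons, and the drawing fixes a configuration at both.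

The geometries come from B3LYP-D3(BJ)/def2-SVP; the barriers, electronic energies in the gas phase, count from the separated molecules. The barrier of this step: 8.5 kcal/mol at B3LYP/def2-SVP; 4.7 kcal/mol at B3LYP-D3(BJ)/def2-SVP; the move, -3.8 kcal/mol. Its class, 99 steps computed alike, has a median of -6.1 kcal/mol for that change, with eight of ten from -8.0 kcal/mol to -4.8 kcal/mol: this step lies over the upper end of that span. A next step of this class computed alike: its barrier at B3LYP/def2-SVP plus the class's median, give or take 1.9 kcal/mol, is what to expect at B3LYP-D3(BJ)/def2-SVP: it held in eight of ten or more of these steps. Held against this step: the sum, 2.4 kcal/mol, lies 2.3 kcal/mol from the barrier at B3LYP-D3(BJ)/def2-SVP, 4.7 kcal/mol: outside the allowance.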